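`CC[C:9]#[N+:8][CH2-:1].C[C:7](C(F)F)=[O:3]>>CC[C:9]1=[N:8][CH2:1][O:3][C@@:7]1(C)C(F)F`

`[CH:9]#[N+:8][CH2-:1].C[C:7](C(F)F)=[O:3]>>C[C@@:7]1(C(F)F)[CH:9]=[N:8][CH2:1][O:3]1`

One class holds both reactions shown: taken from left to right as drawn, either one is a 1,3-dipolar cycloaddition of a nitrile ylide to a carbonyl group.

The single change between the two structures is the group on C9: an ethyl group in the ethyl member, a hydrogen atom in the hydrogen member. On the left-hand side of each reaction stand two molecules. One is a nitrile ylide, in which the methylene carbon C1 carries a formal negative charge and is bonded to N8, which carries a formal positive charge and is joined to C9 by a triple bond. The other is a ketone whose carbonyl carbon C7 bears a methyl group and a difluoromethyl group and is doubly bonded to O3. On the right-hand side stands one neutral molecule, a five-membered ring of C9, N8, C1, O3 and C7. Two bonds are present there that the left-hand side does not have: C9-C7 and C1-O3. The C7-O3 double bond drops to a single bond, the carbon-nitrogen triple bond appears as a double bond, and the two formal charges are gone. The changed group sits directly on C9 on both sides: on the ylide carbon at the left, on the ring carbon at the right, in each case on an atom of the new C9-C7 bond.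

Right-hand side less left-hand side, taken between the separate, relaxed molecules of the two sides: that is either member's reaction energy; only the kind of energy changes; level and medium stay B3LYP-D3(BJ)/def2-SVP and the gas phase; the same structures, optimised at B3LYP-D3(BJ)/def2-SVP, are used for both kinds of energy, and the harmonic frequencies come from that level; two reaction energies within 1.0 kcal/mol of each other are too close to call; otherwise the more negative one is named as the lower; in the free energies the temperature is 298.15 K and each molecule is an ideal gas at 1 atm; two molecules end as one in both reactions: translation and rotation are given up for vibration, a loss of entropy that the free energy counts and the electronic energy does not.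

The ethyl member's reaction energy in electronic energy amounts to -59.3 kcal/mol, the hydrogen member's to -57.2 kcal/mol: the ethyl member is lower in reaction energy by 2.1 kcal/mol.

The ethyl member has a reaction energy of -39.1 kcal/mol in free energy, the hydrogen member one of -37.6 kcal/mol: a difference of 1.5 kcal/mol, and the ethyl member lies lower.

Run the hydrogen member's reaction forwards and the ethyl member's backwards, on paper: the energy of that exchange is the hydrogen member's reaction energy less the ethyl member's.

Between electronic energy and free energy the shifts in reaction energy are +20.2 kcal/mol for the ethyl member, +19.6 kcal/mol for the hydrogen member; the difference between the two changes by 0.6 kcal/mol, from +2.1 kcal/mol to +1.5 kcal/mol.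

For 35 pairs from 33 reactions of the class, 0.6 kcal/mol is the median size of a difference's change, 19.6 kcal/mol that of a reaction energy's shift; in eight pairs out of ten the change is 0.8 kcal/mol or less; a lower member is named in electronic energy in 25 pairs; in free energy that member stays lower in 19, gives way in none, and the call is too close in 6; that count includes this pair.

If the pair is a new one of this class, the difference in electronic energy is kept as the estimate in free energy, with 0.8 kcal/mol either way covering eight cases out of ten; the ranking is kept in 19 of 25 ranked pairs; the 0.6 kcal/mol of a difference compares with 19.6 kcal/mol for a reaction energy on its own: at least double; what is measured is the change of the kind of energy, not the error of the harmonic treatment.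

This pair's own difference changes by 0.6 kcal/mol between the two settings, within the rule's 0.8 kcal/mol; in electronic energy as in free energy, the lower reaction energy belongs to the ethyl member.

How often such an estimate holds was counted on some computed cases of the class; for further cases it may hold less often.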